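`C[c:1]1oc(=O)[cH:8][cH:5][cH:4]1.CO[C:2]#[CH:9]>>CO[C:2]1=[CH:9][C@H:8]2C(=O)O[C@:1]1(C)[CH:4]=[CH:5]2`

`O=c1o[c:1](C(F)(F)F)[cH:4][cH:5][cH:8]1.CO[C:2]#[CH:9]>>CO[C:2]1=[CH:9][C@@H:8]2C(=O)O[C@@:1]1(C(F)(F)F)[CH:4]=[CH:5]2`

The pair shown is made of two reactions of a single class: each time, from left to right as drawn, a Diels-Alder reaction of a 2-pyrone with an alkyne.

The methyl member and the trifluoromethyl member start from the same alkyne, with a methoxy group on C2 and a hydrogen on C9. Each pairs it with a six-membered pyrone ring; going around that ring you meet C1, the ring oxygen, the carbonyl carbon, C8, C5 and C4. So the left-hand side holds two molecules, and the right-hand side holds one. That product is a bicycle with C1 and C8 as its bridgeheads, joined by three bridges: C2 and C9, C4 and C5, and the ring oxygen with the carbonyl carbon.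

Two bonds form in both members: C8-C9 and C1-C2. No atom on the left-hand side parts from a neighbour. C9-C2 is a triple bond on the left-hand side and a double bond on the right-hand side. Reading the pyrone with its ring double bonds drawn out, C5-C4 rises to a double bond, and C4-C1 and C8-C5 drop to single bonds.

The one group that changes is the group on C1: a methyl group in the methyl member, a trifluoromethyl group in the trifluoromethyl member. On the left-hand side it sits on the ring carbon next to the ring oxygen. On the right-hand side it sits on the bridgehead that carries the new C1-C2 bond. So on both sides the group stands directly on an atom whose bonds change, and C8, the other bridgehead, is further off.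

A difference of 1.0 kcal/mol or less is too close to call; above that, the lower reaction energy is the more negative or less positive one; the same structures, those optimised at B3LYP-D3(BJ)/def2-SVP, are used at both levels; gas phase and electronic energy are common to the four reaction energies; both reaction energies are defined alike: the difference between the separate, relaxed molecules of the two sides, with the left-hand side subtracted.

The methyl member has a reaction energy of -44.7 kcal/mol at B3LYP-D3(BJ)/def2-SVP, the trifluoromethyl member one of -46.9 kcal/mol: a difference of 2.2 kcal/mol, and the trifluoromethyl member lies lower.

At ωB97M-V/def2-TZVP the reaction energy of the methyl member is -47.8 kcal/mol and that of the trifluoromethyl member -49.8 kcal/mol, so that the trifluoromethyl member lies 2.0 kcal/mol lower.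

Subtracting the methyl member's reaction energy from the trifluoromethyl member's gives the energy of a formal exchange: the trifluoromethyl member's reaction forwards, the methyl member's backwards.

From B3LYP-D3(BJ)/def2-SVP to ωB97M-V/def2-TZVP, -3.1 kcal/mol is the shift of the methyl member's reaction energy and -2.9 kcal/mol that of the trifluoromethyl member's: the difference goes from -2.2 kcal/mol to -2.0 kcal/mol, a change of 0.2 kcal/mol.

The count for this class covers 550 pairs built from 320 reactions: a pair's difference changes by a median of 0.4 kcal/mol, against 2.0 kcal/mol for a reaction energy alone, both as sizes; in eight pairs out of ten the change is 0.9 kcal/mol or less; a lower member can be named at B3LYP-D3(BJ)/def2-SVP in 430 pairs: at ωB97M-V/def2-TZVP the same member is lower in 405, the other in none, and the call is too close in 25; this pair was itself counted for the class.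

If a pair is a new one of this class, no correction is applied: the difference at B3LYP-D3(BJ)/def2-SVP is taken over at ωB97M-V/def2-TZVP, and eight times out of ten that misses by 0.9 kcal/mol or less; in 405 of the 430 ranked pairs the lower member stays the same; single reaction energies are shifted at least twice as much, 2.0 kcal/mol against 0.4 kcal/mol in the median; the counts compare one setting with the other and give no verdict on either level.

This pair's own difference changes by 0.2 kcal/mol between the two settings, within the rule's 0.9 kcal/mol; the trifluoromethyl member stays the lower member, at B3LYP-D3(BJ)/def2-SVP and at ωB97M-V/def2-TZVP.

How often such an estimate holds was counted on some computed cases of the class; for further cases it may hold less often.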